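`[CH:7]#[N+:6][S-:3].CS[CH:1]=[CH2:8]>>CS[C@@H:1]1[S:3][N:6]=[CH:7][CH2:8]1`

`Fc1ccc([C:7]#[N+:6][S-:3])cc1.CS[CH:1]=[CH2:8]>>CS[C@H:1]1[S:3][N:6]=[C:7](c2ccc(F)cc2)[CH2:8]1`

The pair shown is made of two reactions of a single class: from left to right as drawn, a 1,3-dipolar cycloaddition of a nitrile sulfide to an alkene each time.

The hydrogen member and the 4-fluorophenyl member differ at one place: the hydrogen atom on C7 of the hydrogen member is a 4-fluorophenyl ring in the 4-fluorophenyl member. The left-hand side of each reaction holds two molecules: a nitrile sulfide with the chain C7-N6-S3, and methyl vinyl sulfide, whose C1 carries the methylsulfanyl group and whose C8 is the methylene end. The right-hand side holds one molecule, a five-membered ring of C1, S3, N6, C7 and C8. In both reactions two bonds form: C7-C8 joins the carbon end of the nitrile sulfide to the methylene end of the alkene, and S3-C1 joins the sulfur end to the carbon bearing the methylsulfanyl group. No bond between two atoms is gone as drawn. C7-N6, a triple bond on the left-hand side, drops to a double bond, and C8-C1 drops to a single bond. The formal positive charge on N6 and the formal negative charge on S3 are absent from the right-hand side. On both sides the changed group sits directly on C7, an atom whose bonds change.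

Reactants and products keep their gas-phase structures, and the solvent model is applied to these in a single-point calculation; right-hand side less left-hand side, taken between the separate, relaxed molecules of the two sides: that is either member's reaction energy; neither the kind of energy nor the level changes: each number is an electronic reaction energy at B3LYP-D3(BJ)/def2-SVP; which member has the lower, that is the more negative, reaction energy is said only for differences above 1.0 kcal/mol. The hydrogen member's reaction energy in the gas phase amounts to -48.3 kcal/mol, the 4-fluorophenyl member's to -46.9 kcal/mol; the difference comes to 1.4 kcal/mol, and the lower value belongs to the hydrogen member. The reaction energies in a conductor-like polarizable continuum model of toluene are -47.1 kcal/mol (the hydrogen member) and -45.8 kcal/mol (the 4-fluorophenyl member); the hydrogen member's reaction energy is the lower of the two, by 1.3 kcal/mol. Subtracting the hydrogen member's reaction energy from the 4-fluorophenyl member's gives the energy of a formal exchange: the 4-fluorophenyl member's reaction forwards, the hydrogen member's backwards. On going from the gas phase to the conductor-like model of toluene the reaction energy of the hydrogen member shifts by +1.2 kcal/mol, the one of the 4-fluorophenyl member by +1.1 kcal/mol; that takes the difference from +1.4 kcal/mol to +1.3 kcal/mol: a change of 0.1 kcal/mol. The count for this class covers 1,131 pairs built from 621 reactions: the median sizes are 1.4 kcal/mol for the shift of a reaction energy and 0.4 kcal/mol for the change of a difference; in eight pairs out of ten the change stays at 0.8 kcal/mol or less; a lower member can be named in the gas phase in 879 pairs: in the conductor-like model of toluene the same member is lower in 854, the other in 1, and the call is too close in 24; that count includes this pair. On a further pair from this class, no correction is applied: the difference in the gas phase is taken over in the conductor-like model of toluene, and eight times out of ten that misses by 0.8 kcal/mol or less; the ranking is kept in 854 of 879 ranked pairs; single reaction energies are shifted at least twice as much, 1.4 kcal/mol against 0.4 kcal/mol in the median; the accuracy of the continuum model is not what these counts test. For this pair the rule is off by 0.1 kcal/mol, a miss within the 0.8 kcal/mol that covers eight pairs in ten; in the gas phase as in the conductor-like model of toluene, the lower reaction energy belongs to the hydrogen member.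

How often such an estimate holds was counted on some computed cases of the class; for further cases it may hold less often.

With the geometries unchanged, a better level, ωB97M-V/def2-TZVP, gives gas-phase reaction energies of -54.5 kcal/mol for the hydrogen member and -53.9 kcal/mol for the 4-fluorophenyl member.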